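One bond has to be made and one broken in `Clc1ccc([C:3]2=[CH:5][CH:7]=[CH:6][C@H:9]2[SiH3:8])cc1>>Clc1ccc([C@@:3]2([SiH3:8])[CH:9]=[CH:6][CH:7]=[CH:5]2)cc1`: Si8-C3 forms and Si8-C9 breaks. The silyl group starts on C9, which also carries a hydrogen atom, and ends on C3, the neighbouring ring carbon that bears the chlorophenyl group. The ring has five carbon atoms, and its double bonds change places as well: C9-C6 rises to a double bond, C5-C7 rises to a double bond, C3-C5 drops to a single bond and C7-C6 drops to a single bond. As drawn, from left to right, this step is a [1,5]-sigmatropic shift of a silyl group around a cyclopentadiene ring.

The saddle point and the minima on both sides were optimised at B3LYP-D3(BJ)/def2-SVP in gas phase, and every other level named here is a single point on those geometries. How high is the saddle point at the level where it was found, what reaction energy goes with it, and how far do both numbers differ from level to level? Barriers are counted from the reactant at its lowest located minimum; unless something else is named they are given in electronic energy, in the gas phase, at B3LYP-D3(BJ)/def2-SVP. For the optimised saddle point, the calculation gives a 17.2 kcal/mol barrier in electronic energy above the reactant at its lowest located minimum at B3LYP-D3(BJ)/def2-SVP in the gas phase. The step as drawn carries a reaction energy of 7.7 kcal/mol in electronic energy between the separate, relaxed molecules of the two sides at B3LYP-D3(BJ)/def2-SVP in the gas phase. At B3LYP-D3(BJ)/def2-SVP, in electronic energy, the D3(BJ) dispersion term moves the barrier, counted from the reactant at its lowest located minimum, by 0.6 kcal/mol, which counts as about the same.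

What do the single points give for the same structures? The first of them yields a 17.8 kcal/mol barrier in electronic energy above the reactant at its lowest located minimum at B3LYP/def2-SVP//B3LYP-D3(BJ)/def2-SVP in the gas phase. Beside it stands a reaction energy of 8.7 kcal/mol in electronic energy between the separate, relaxed molecules of the two sides at B3LYP/def2-SVP//B3LYP-D3(BJ)/def2-SVP in the gas phase. The second single point, with a different basis set, yields an 18.0 kcal/mol barrier in electronic energy above the reactant at its lowest located minimum at B3LYP/6-31G(d)//B3LYP-D3(BJ)/def2-SVP in the gas phase. Its companion is a reaction energy of 8.5 kcal/mol in electronic energy between the separate, relaxed molecules of the two sides at B3LYP/6-31G(d)//B3LYP-D3(BJ)/def2-SVP in the gas phase. Going from B3LYP-D3(BJ)/def2-SVP to B3LYP/6-31G(d)//B3LYP-D3(BJ)/def2-SVP, in electronic energy in the gas phase, moves the barrier, counted from the reactant at its lowest located minimum, by 0.8 kcal/mol, which counts as about the same.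

A further name comes in with the third single point, which yields a 16.5 kcal/mol barrier in electronic energy above the reactant at its lowest located minimum at ωB97X-D/6-311+G(d,p)//B3LYP-D3(BJ)/def2-SVP in the gas phase. Its companion is a reaction energy of 6.3 kcal/mol in electronic energy between the separate, relaxed molecules of the two sides at ωB97X-D/6-311+G(d,p)//B3LYP-D3(BJ)/def2-SVP in the gas phase. Going from B3LYP-D3(BJ)/def2-SVP to ωB97X-D/6-311+G(d,p)//B3LYP-D3(BJ)/def2-SVP, in electronic energy in the gas phase, moves the barrier, counted from the reactant at its lowest located minimum, by 0.6 kcal/mol, which counts as about the same. The fourth single point changes the basis set and yields a 16.0 kcal/mol barrier in electronic energy above the reactant at its lowest located minimum at ωB97X-D/def2-TZVP//B3LYP-D3(BJ)/def2-SVP in the gas phase. Beside it stands a reaction energy of 6.6 kcal/mol in electronic energy between the separate, relaxed molecules of the two sides at ωB97X-D/def2-TZVP//B3LYP-D3(BJ)/def2-SVP in the gas phase. Going from B3LYP-D3(BJ)/def2-SVP to ωB97X-D/def2-TZVP//B3LYP-D3(BJ)/def2-SVP, in electronic energy in the gas phase, lowers the barrier, counted from the reactant at its lowest located minimum, by 1.2 kcal/mol.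

One name remains, and the final single point yields a 14.0 kcal/mol barrier in electronic energy above the reactant at its lowest located minimum at M06-2X/def2-TZVP//B3LYP-D3(BJ)/def2-SVP in the gas phase. With it comes a reaction energy of 6.2 kcal/mol in electronic energy between the separate, relaxed molecules of the two sides at M06-2X/def2-TZVP//B3LYP-D3(BJ)/def2-SVP in the gas phase. Going from B3LYP-D3(BJ)/def2-SVP to M06-2X/def2-TZVP//B3LYP-D3(BJ)/def2-SVP, in electronic energy in the gas phase, lowers the barrier, counted from the reactant at its lowest located minimum, by 3.1 kcal/mol.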